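`C[C:9](=[O:5])/[CH:6]=[CH:3]\[O:1][C:2](=O)c1ccoc1>>C/[C:9]([O:5][C:2](=O)c1ccoc1)=[CH:6]/[CH:3]=[O:1]`

`CC(=O)c1ccc([C:2](=O)[O:1]/[CH:3]=[CH:6]\[C:9](C)=[O:5])cc1>>CC(=O)c1ccc([C:2](=O)[O:5]/[C:9](C)=[CH:6]\[CH:3]=[O:1])cc1`

Taken from left to right as drawn, the one reaction is a 1,5-shift of an acyl group between the two oxygens of an enol ester of a 1,3-dicarbonyl compound and so is the other.

The single change between the two reactions is the group on C2: a 3-furyl ring in the 3-furyl member, a 4-acetylphenyl ring in the 4-acetylphenyl member. On the left-hand side of each member stands an enol ester. C2 is its ester carbonyl carbon and is bonded to O1; O1 sits on C3, C3 is doubly bonded to C6, and C6 carries C9, a ketone carbon with a methyl group and a double bond to O5. On the right-hand side stands a second enol ester: C2 is bonded to O5, O5 sits on C9, C9 is doubly bonded to C6, and C3 is an aldehyde carbon with a double bond to O1. In both members the right-hand side has the new bond O5-C2, and O1-C2 is lost. C9-C6 rises to a double bond, and C3-O1 rises to a double bond. O5-C9 drops to a single bond, and C6-C3 drops to a single bond. The varied group stands directly on C2, an atom whose bonds change, on each side of each reaction. The five-membered ring of the 3-furyl member holds its ring oxygen two bonds from the carbon joined to C2. The six-membered ring of the 4-acetylphenyl member carries its acetyl group para to C2, further off from the atoms whose bonds change.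

What is compared throughout is the electronic reaction energy in the gas phase; reaction energies are ranked with their signs, the more negative being the lower, and not ranked at 1.0 kcal/mol or less apart; reactants and products keep the structures optimised at B3LYP-D3(BJ)/def2-SVP, at whichever level their energy is computed; for both members the reaction energy is taken between the reactant and the product, each at its lowest located minimum, right-hand side less left-hand side.

The reaction energies at M06-2X/def2-TZVP are 3.3 kcal/mol (the 3-furyl member) and 5.2 kcal/mol (the 4-acetylphenyl member); the two differ by 1.9 kcal/mol, with the 3-furyl member the lower.

The 3-furyl member's reaction energy at ωB97M-V/def2-TZVP amounts to 3.4 kcal/mol, the 4-acetylphenyl member's to 5.4 kcal/mol: the 3-furyl member is lower in reaction energy by 2.0 kcal/mol.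

Subtracting the 3-furyl member's reaction energy from the 4-acetylphenyl member's gives the energy of a formal exchange: the 4-acetylphenyl member's reaction forwards, the 3-furyl member's backwards.

The step from M06-2X/def2-TZVP to ωB97M-V/def2-TZVP changes the reaction energy of the 3-furyl member by +0.1 kcal/mol and that of the 4-acetylphenyl member by +0.2 kcal/mol: the difference goes from +1.9 kcal/mol to +2.0 kcal/mol, a change of 0.1 kcal/mol.

For 310 pairs from 234 reactions of the class, the median shift of a reaction energy is 0.1 kcal/mol in size, the median change of a difference 0.2 kcal/mol; eight in ten differences change by 0.3 kcal/mol or less; ranking is possible at M06-2X/def2-TZVP for 93 pairs: at ωB97M-V/def2-TZVP the ranking comes out the same in 84, opposite in none, too close to call in 9; that count includes this pair.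

On a further pair from this class, take the difference at ωB97M-V/def2-TZVP to be its value at M06-2X/def2-TZVP: within 0.3 kcal/mol of that value eight times out of ten; the lower member stays the lower in 84 of 93 pairs that can be ranked; here the difference is no steadier than a single reaction energy, whose median shift is 0.1 kcal/mol against 0.2 kcal/mol; the counts compare one setting with the other and give no verdict on either level.

For this pair the rule is off by 0.1 kcal/mol, a miss within the 0.3 kcal/mol that covers eight pairs in ten; and the 3-furyl member keeps the lower reaction energy from M06-2X/def2-TZVP to ωB97M-V/def2-TZVP.

How often such an estimate holds was counted on some computed cases of the class; for further cases it may hold less often.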